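The step is `C=C1[CH-:8][C@@H:3](C(N)=O)[NH2+:2]1>>C=C(/[CH:8]=[CH:3]/C(N)=O)[NH2:2]`. The class of this step gathers steps that start from one molecule, drawn from a public data set and recomputed alike, in each of which, as here, a carbon-nitrogen bond breaks and a carbon-carbon single bond becomes a double bond. Membership goes by the changing bonds and by which of them share an atom, not by what else the molecule bears; the largest member has 10 non-hydrogen atoms.

N2-C3 has to break and C3-C8 rises to a double bond, while no bond has to be made between atoms that start apart. The starting material is a four-membered ring of N2, C3, C8 and one unlabelled carbon, and that unlabelled carbon carries an exocyclic methylene end. The molecule is neutral overall but is drawn with two formal charges, plus on N2 and minus on C8. N2 bears two hydrogens and is bonded to C3 and to the unlabelled ring carbon. C3 is a stereocentre bearing one hydrogen and the primary amide group. C8 bears one hydrogen and is bonded to C3 and to the carbon with the methylene end.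

The product is an open chain, with the ring and both formal charges gone. N2 is now a neutral amino group on the carbon with the methylene end. The new double bond is drawn trans, with one hydrogen on each of its carbons and the amide group on C3, which is no longer a stereocentre.

Gas phase, electronic energies, barriers from the minimum at the reactant end of the path; the geometries come from B3LYP-D3(BJ)/def2-SVP. +0.4 kcal/mol: by so much this step's barrier moves from B3LYP/def2-SVP, 7.3 kcal/mol, to B3LYP-D3(BJ)/def2-SVP, 7.7 kcal/mol. That move has a median of +0.2 kcal/mol in its class (87 steps computed alike) and runs from -0.1 kcal/mol to +0.5 kcal/mol in eight of ten: this step lies inside that span. A small median move, +0.2 kcal/mol: the allowance is what to mind; the barrier at B3LYP-D3(BJ)/def2-SVP of a next step computed alike is estimated by its barrier at B3LYP/def2-SVP with the class's median added, give or take 0.3 kcal/mol: the sum lay that near in eight of ten or more of the steps counted. Taken as it is, this step's barrier at B3LYP/def2-SVP misses the one at B3LYP-D3(BJ)/def2-SVP by 0.4 kcal/mol; the sum with the median, 7.5 kcal/mol, is 0.2 kcal/mol off, within the allowance. This step belongs to the 87 steps counted.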